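Start with the drawing: `F/[CH:7]=[CH:3]/[CH:5]=[CH2:2].COc1ccccc1[CH:9]=[O:1]>>COc1ccccc1[C@@H:9]1[C@@H:7](F)[CH:3]=[CH:5][CH2:2][O:1]1`. The fluorine sits on C7, at one end of the four-carbon chain, and the other end, C2, is a plain methylene. C9 is the aldehyde carbon, it carries the aryl ring directly, and a methoxy group stands on the ring carbon next door. O1 is the aldehyde oxygen. As drawn, from left to right, this step is a hetero-Diels-Alder reaction of a diene with a heterodienophile. The new ring has six atoms. C7-C9 forms at the fluorine end, C2-O1 forms at the methylene end, C9-O1, C3-C7 and C2-C5 drop to single bonds, and C3-C5 rises to a double bond.

The forecaster reasoned that conjugation with the methoxy-bearing ring would deactivate the carbonyl. It expected the fluorine on C7 to make that end less nucleophilic, and it thought the match between the partners would be weak. The forecaster concluded that all this would push the barrier up. The forecaster reasoned that trading a carbon-oxygen pi bond and a carbon-carbon pi bond for two sigma bonds would make the step downhill. It thought that lost conjugation between the carbonyl and the ring would trim that gain.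

For everything below, energies are given in electronic energy at ωB97M-V/def2-TZVP//B3LYP-D3(BJ)/def2-SVP in the gas phase and a barrier is counted from the separated molecules, unless something else is named. The path computed for this step runs through the exo saddle point, though the endo one is lower in energy. The calculation gives a barrier that comes to 28.6 kcal/mol above the separated molecules, in electronic energy at ωB97M-V/def2-TZVP//B3LYP-D3(BJ)/def2-SVP in the gas phase. The blind forecast of 30.0 kcal/mol for the barrier in electronic energy above the separated molecules at ωB97M-V/def2-TZVP//B3LYP-D3(BJ)/def2-SVP in the gas phase lies 1.4 kcal/mol over the calculated value and counts as a hit.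

That count starts from the two molecules apart. The same saddle point also has a barrier that comes to 32.1 kcal/mol above the complex of the two partners, in electronic energy at ωB97M-V/def2-TZVP//B3LYP-D3(BJ)/def2-SVP in the gas phase. Counted from the complex of the two partners the barrier in electronic energy at B3LYP-D3(BJ)/def2-SVP in the gas phase is 5.4 kcal/mol higher than counted from the separated molecules. One caution: in a basis of this size each partner borrows the other's basis functions once the two are close, which lowers the complex and the transition state by a few kcal/mol against the separated molecules (basis-set superposition).

Now the method. Keeping the structures of the saddle point and of the minima on both sides as B3LYP-D3(BJ)/def2-SVP gave them, the barrier in electronic energy above the separated molecules in the gas phase is 22.6 kcal/mol at B3LYP-D3(BJ)/def2-SVP, 26.8 kcal/mol at M06-2X/6-311+G(d,p), 20.9 kcal/mol at PBE0-D3(BJ)/def2-SVP and 28.6 kcal/mol at ωB97M-V/def2-TZVP. Two of these changes deserve a closer look. In the first, from B3LYP-D3(BJ)/def2-SVP to M06-2X/6-311+G(d,p)//B3LYP-D3(BJ)/def2-SVP the barrier, counted from the separated molecules, rises by 4.2 kcal/mol; both barriers are in electronic energy in the gas phase. In the second, from B3LYP-D3(BJ)/def2-SVP to PBE0-D3(BJ)/def2-SVP//B3LYP-D3(BJ)/def2-SVP the barrier, counted from the separated molecules, falls by 1.7 kcal/mol; both barriers are in electronic energy in the gas phase.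

Then comes the ring product itself. The step has a reaction energy that comes to -24.1 kcal/mol between the separate, relaxed molecules of the two sides, in electronic energy at ωB97M-V/def2-TZVP//B3LYP-D3(BJ)/def2-SVP in the gas phase. The blind forecast of -14.0 kcal/mol for the reaction energy in electronic energy between the separate, relaxed molecules of the two sides at ωB97M-V/def2-TZVP//B3LYP-D3(BJ)/def2-SVP in the gas phase lies 10.1 kcal/mol over the calculated value. The path shows a reaction energy that comes to -20.6 kcal/mol between the minima at the two ends of the path, in electronic energy at ωB97M-V/def2-TZVP//B3LYP-D3(BJ)/def2-SVP in the gas phase. The geometry method gives a reaction energy that comes to -15.7 kcal/mol between the minima at the two ends of the path, in electronic energy at B3LYP-D3(BJ)/def2-SVP in the gas phase.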